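Diazo side first, `CC(=O)[CH:2]=[N+:1]=[N-:3]`: C2 carries one hydrogen and an acetyl group, and the chain runs on from C2 through N1 to N3. Alkyne side, `CO[C:5]#[C:8]C`: C5 carries a methoxy group and C8 a methyl group. Product side, `CO[C:5]1=[C:8](C)[N:3]=[N:1][C@@H:2]1C(C)=O`.

Reading across the drawings, two new bonds form, C2-C5 and N3-C8, and C2, C5, C8, N3 and N1 end up in one ring. C2-N1 drops to a single bond. C5-C8 is a triple bond on the left and a double bond on the right. As drawn, from left to right, this step is a 1,3-dipolar cycloaddition of a diazo compound to an alkyne.

At the saddle point the reacting atoms form a ring of five atoms. That structure is s-cis: the oxygen of the carbonyl group on C2 is on the same side of its bond to C2 as the double bond C2-N1.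

How high is the barrier, and how far does the number differ from level to level? What does the reaction energy come to at each level?

The saddle point and the minima on both sides were optimised at B3LYP-D3(BJ)/def2-SVP. The other two levels, B3LYP-D3(BJ)/def2-TZVP and M06-2X/6-311+G(d,p), are single points on those geometries. For the energies, the level is B3LYP-D3(BJ)/def2-SVP in the gas phase, the energies are given in electronic energy and a barrier is counted from the separated molecules, unless something else is named.

The geometry's own level gives a 15.9 kcal/mol barrier at B3LYP-D3(BJ)/def2-SVP in the gas phase, in electronic energy, above the separated molecules. Changing the basis set alone comes next, and that single point gives a 19.3 kcal/mol barrier at B3LYP-D3(BJ)/def2-TZVP//B3LYP-D3(BJ)/def2-SVP in the gas phase, in electronic energy, above the separated molecules. Then comes a different functional with its own basis set. Here the calculation has a 19.8 kcal/mol barrier at M06-2X/6-311+G(d,p)//B3LYP-D3(BJ)/def2-SVP in the gas phase, in electronic energy, above the separated molecules.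

Now the reaction energies, in the same order of levels. For the step from the two partners to the ring product, the geometry's own level gives a -54.0 kcal/mol reaction energy at B3LYP-D3(BJ)/def2-SVP in the gas phase, in electronic energy, between the separate, relaxed molecules of the two sides. The basis-set single point comes to a -47.6 kcal/mol reaction energy at B3LYP-D3(BJ)/def2-TZVP//B3LYP-D3(BJ)/def2-SVP in the gas phase, in electronic energy, between the separate, relaxed molecules of the two sides. The remaining single point comes to a -52.2 kcal/mol reaction energy at M06-2X/6-311+G(d,p)//B3LYP-D3(BJ)/def2-SVP in the gas phase, in electronic energy, between the separate, relaxed molecules of the two sides.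

Last, the shifts of the barrier against the geometry's own level. Taking the basis set again, going from B3LYP-D3(BJ)/def2-SVP to B3LYP-D3(BJ)/def2-TZVP//B3LYP-D3(BJ)/def2-SVP, in electronic energy in the gas phase, raises the barrier, counted from the separated molecules, by 3.4 kcal/mol. For the remaining single point, going from B3LYP-D3(BJ)/def2-SVP to M06-2X/6-311+G(d,p)//B3LYP-D3(BJ)/def2-SVP, in electronic energy in the gas phase, raises the barrier, counted from the separated molecules, by 3.9 kcal/mol.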